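The first thought on seeing `CO[B:7](OC)[C@@H:3]1[CH:1]=[CH:4][CH:5]=[C:2]1C1OCCO1>>CO[B:7](OC)[C@:2]1(C2OCCO2)[CH:3]=[CH:1][CH:4]=[CH:5]1` goes to the boron atom. It carries two methoxy groups and sits on C3, the one saturated carbon of the five-membered carbon ring in the reactant `CO[B:7](OC)[C@@H:3]1[CH:1]=[CH:4][CH:5]=[C:2]1C1OCCO1`. The neighbouring ring carbon C2 carries a second ring, five-membered with two oxygens, joined through the carbon between those oxygens.

As drawn, from left to right, this step is a [1,5]-sigmatropic shift of a boryl group around a cyclopentadiene ring.

B7-C3 breaks and B7-C2 forms. In the product `CO[B:7](OC)[C:2]1(C2OCCO2)[CH:3]=[CH:1][CH:4]=[CH:5]1`, C2 holds both the boron and the oxygen-bearing ring. C3-C1 and C5-C4 are drawn double there, while C2-C5 and C4-C1 are drawn single.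

How willing should this boron be to move? The forecaster reasoned that the oxygen lone pairs would donate into the vacant orbital on boron. That donation should blunt the Lewis acidity of the boron. It should also weaken the bridging contact that was expected to stabilise the transition state. The forecaster concluded that this boron would migrate with some reluctance.

What of the destination? The forecaster argued that attaching boron at C2 would create a fully substituted ring carbon next to the acetal group. It reasoned that the acetal carbon with its two oxygens would withdraw electrons, and that this would do nothing to help the developing boron-carbon bond. The product was therefore expected to lie above the reactant in free energy.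

What should the transition state look like? The forecaster inferred a structure displaced toward the product side. The forming B7-C2 bond should already be fairly short, and the breaking B7-C3 bond should be stretched further. A mildly asymmetric bridge was expected. The forecaster judged that these same points would fix a figure for the barrier and a distance for each of the two bonds. The forecaster concluded that the transition state would be late.

How high is the climb? Unless something else is named, an energy here is a free energy (harmonic, 1 atm) at M06-2X/def2-TZVP on geometries from B3LYP-D3(BJ)/def2-SVP in the gas phase, and a barrier is counted from the reactant at its lowest located minimum. For this shift the calculation gives a barrier of 19.2 kcal/mol in free energy (harmonic, 1 atm) above the reactant at its lowest located minimum at M06-2X/def2-TZVP//B3LYP-D3(BJ)/def2-SVP in the gas phase. The blind forecast of 23.0 kcal/mol for the barrier in free energy (harmonic, 1 atm) above the reactant at its lowest located minimum at M06-2X/def2-TZVP//B3LYP-D3(BJ)/def2-SVP in the gas phase lies 3.8 kcal/mol over the calculated value.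

How long is the bond that breaks? The optimised path has B7-C3 at 1.60 Å at the reactant end of the path, then B7-C3 at 1.83 Å at the transition state. The forecast of 2.02 Å for B7-C3 is 0.19 Å longer than the calculated value.

And the bond that forms on C2? It ends at B7-C2 at 1.62 Å at the product end of the path, and the path passes through B7-C2 at 1.80 Å at the transition state. The forecast of 1.90 Å for B7-C2 is 0.10 Å longer than the calculated value and counts as a hit. B7-C2 at the transition state, 1.80 Å, and B7-C3, 1.83 Å, are about the same.

Where does the charge sit along the way? The charges are IAO charges and the bond orders are of Wiberg's kind, in the IAO basis, at B3LYP-D3(BJ)/def2-SVP. On the boron the calculation has B7 with a charge of 0.50 e at the reactant end of the path, then B7 with a charge of 0.50 e at the transition state. The carbon that gives up the boron shows C3 with a charge of -0.27 e at the reactant end of the path, then C3 with a charge of -0.21 e at the transition state. The carbon that receives it shows C2 with a charge of -0.04 e at the reactant end of the path, then C2 with a charge of -0.12 e at the transition state.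

What happens in the ring? The transition state carries C3-C1 with a bond order of 1.33 and C5-C4 with a bond order of 1.47. Beside them stand C2-C5 with a bond order of 1.27 and C4-C1 with a bond order of 1.42.

How far have the two boron-carbon bonds come? The computed structure has B7-C2 with a bond order of 0.49 and B7-C3 with a bond order of 0.47. B7-C2 has covered 55% of the way to its product bond order, and B7-C3 has covered 48% of the way to its product bond order. The two forming and breaking bonds have made 52% of their change in bond order on average. The blind forecast that the transition state would be late does not hold: this is a central transition state.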